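I begin with the structures as drawn: `[H]/N=[C:5](\[N:2]=[CH:1]/O)[C:9](C)(C)[CH3:6]>>C[C:9](C)=[CH2:6].N=[C:5]=[N:2][CH2:1]O`. C5 carries a tert-butyl group. C9 is the central carbon of that group, and C6 is one of its three methyl carbons. C5 also holds a nitrogen with one hydrogen through a double bond. Its third neighbour is N2. N2 is double-bonded to C1, and C1 bears a hydroxyl group and one hydrogen.

Now I write down what has to change. H6 moves from C6 to C1, so C6-H6 breaks and C1-H6 forms. C9-C5 breaks as well, and the tert-butyl group leaves as the alkene `[CH2:6]=[C:9](C)C`. C9-C6 rises to a double bond. C5-N2 rises to a double bond. C1-N2 drops to a single bond. That leaves `N=[C:5]=[N:2][CH2:1]O` as the other product. One bond forms, two break, three change order. At the saddle point the reacting atoms C1, N2, C5, C9, C6 and H6 form a ring of six atoms.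

The saddle point and the minima on both sides were optimised at B3LYP-D3(BJ)/def2-SVP. Every other level here is a single point on those geometries. How high is this barrier? How far does the number differ from level to level? And the reaction energy, how far does that differ?

Energies are given in electronic energy at B3LYP-D3(BJ)/def2-SVP in the gas phase, unless something else is named, and a barrier is counted from the minimum at the reactant end of the path.

I take the shifts before any barrier. The dispersion term comes up for inspection now. At B3LYP-D3(BJ)/def2-SVP, in electronic energy, the D3(BJ) dispersion term moves the barrier, counted from the minimum at the reactant end of the path, by 0.2 kcal/mol, which counts as about the same. I move on to the next single point. Set against B3LYP-D3(BJ)/def2-SVP, M06-2X/def2-TZVP//B3LYP-D3(BJ)/def2-SVP raises the barrier, counted from the minimum at the reactant end of the path, by 6.0 kcal/mol, both in electronic energy in the gas phase. One single point remains. Set against B3LYP-D3(BJ)/def2-SVP, ωB97M-V/def2-TZVP//B3LYP-D3(BJ)/def2-SVP raises the barrier, counted from the minimum at the reactant end of the path, by 8.7 kcal/mol, both in electronic energy in the gas phase.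

Now the barriers themselves, in the same order. I anchor the list with a barrier of 63.9 kcal/mol in electronic energy above the minimum at the reactant end of the path at B3LYP-D3(BJ)/def2-SVP in the gas phase. Next I note a barrier of 64.0 kcal/mol in electronic energy above the minimum at the reactant end of the path at B3LYP/def2-SVP//B3LYP-D3(BJ)/def2-SVP in the gas phase. Then comes a barrier of 69.8 kcal/mol in electronic energy above the minimum at the reactant end of the path at M06-2X/def2-TZVP//B3LYP-D3(BJ)/def2-SVP in the gas phase. The list closes with a barrier of 72.5 kcal/mol in electronic energy above the minimum at the reactant end of the path at ωB97M-V/def2-TZVP//B3LYP-D3(BJ)/def2-SVP in the gas phase.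

That leaves the two ends of the path, taken in the same order again. I start from a 24.0 kcal/mol reaction energy in electronic energy between the minima at the two ends of the path at B3LYP-D3(BJ)/def2-SVP in the gas phase. Next I note a 21.1 kcal/mol reaction energy in electronic energy between the minima at the two ends of the path at B3LYP/def2-SVP//B3LYP-D3(BJ)/def2-SVP in the gas phase. Then comes a 24.5 kcal/mol reaction energy in electronic energy between the minima at the two ends of the path at M06-2X/def2-TZVP//B3LYP-D3(BJ)/def2-SVP in the gas phase. I finish with a 26.2 kcal/mol reaction energy in electronic energy between the minima at the two ends of the path at ωB97M-V/def2-TZVP//B3LYP-D3(BJ)/def2-SVP in the gas phase.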